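How high is the barrier for a hydrogen to pass from a benzylic carbon onto palladium? The step is drawn here. `[Pd:2](<-[C:3]1N(c2c(C)cc(C)cc2C)CCN1c1c(C)cc(cc1C)C)([CH2:1][CH2:4]c1ccccc1C(NNc1ncc(cc1)C(F)(F)F)=O)[Br:5]>>[PdH:2]<-1(<-[C:3]2N(c3c(C)cc(cc3C)C)CCN2c2c(C)cc(cc2C)C)([Br:5])<-[CH:4](=[CH2:1]1)c1c(C(NNc2ncc(C(F)(F)F)cc2)=O)cccc1` The step is a beta-hydride elimination at palladium. At the start Pd2 bears a dimesityl imidazolidinylidene carbene and bromide. Both geometries and energies were taken from OrbMol v2 (a neural network potential). The alkyl chain begins at C1, a methylene carbon bonded to Pd2. Its neighbour C4 carries H4, one further hydrogen and a benzene ring. The adjacent ring carbon bears a carbonyl group, which leads through a pair of bonded nitrogens to a pyridine ring with a trifluoromethyl group. At the start H4 and C4 are held by Pd2 in an agostic contact, which the drawing leaves out. In the drawing Pd2-H4 forms while C4-H4 breaks; C4 joins Pd2 as part of the bound alkene. On Pd2, C1 lies opposite C3 at the start and the former H4 opposite Br5 at the end; forms with the ligands rearranged were not examined.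

A blind forecast, made from a note on the starting form, the drawing and the kind of step, with no number in hand, judged the start to be already well along the path. It reasoned that the agostic contact left the benzylic C4-H4 bond stretched, with little reorganisation remaining beyond H4 sliding onto the metal while C1-C4 tightened towards an alkene, and it settled on a small barrier. The forecaster then took the strongly donating carbene opposite C1 as weakening that alkyl bond, a strain relieved when a weaker olefin donor replaced it, and it considered the place opposite bromide comfortable for a hydride. It also counted the aryl group on C4 as helpful, for it conjugated with the developing olefin and weakened the benzylic bond. Against this it set the ortho amide-bearing substituent, which twisted the ring, the mesityl groups crowding the bound olefin, and the lost agostic stabilisation, and it judged that the hydride and side-on olefin bonds did not fully repay the carbon-hydrogen and metal-alkyl bonds broken. It therefore called the step slightly uphill and the saddle somewhat product-like, with Pd2-H4 almost a full hydride bond and C4-H4 substantially broken.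

The calculation then gave its own account. OrbMol v2 imitates ωB97M-V/def2-TZVPD, and a small network trained at this level on like steps corrected the electronic energies. The electronic energies contain no zero-point energy, while a hydrogen moves in this step. Numbers mean gas-phase electronic energy, measured from the starting minimum. The step has a barrier of 1.7 kcal/mol. One initial conformer stands behind the barrier. The guess for the barrier, 5.0 kcal/mol, ended up 3.3 kcal/mol too high. Counted from the start, the final form is 3.2 kcal/mol lower. The guess for end minus start, 3.0 kcal/mol, ended up 6.2 kcal/mol too high. One barrier of the step, forward or back, is near the error of the method.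

The bonds at the moving hydrogen come next. In the first minimum C4-H4 is 1.20 Å, at the saddle point 1.62 Å. On C4-H4 at the transition state the forecaster said 1.50 Å, which is 0.12 Å too short. Pd2-H4 moves from 1.56 Å in the transition state to 1.53 Å in the second minimum. For Pd2-H4 at the saddle point the forecast stood at 1.60 Å, 0.04 Å too long. The carbon chain and the remaining ligands complete the picture. Pd2-C4 goes from 2.33 Å in the first minimum to 2.25 Å in the transition state. In the first minimum Pd2-C1 is 2.01 Å, at the transition state 2.11 Å, in the second minimum 2.27 Å. In the first minimum C1-C4 is 1.49 Å, at the saddle point 1.41 Å, in the second minimum 1.36 Å. Pd2-Br5 stands at 2.54 Å in the transition state, against 2.47 Å in the first minimum and 2.60 Å in the second minimum. Pd2-C3 runs from 2.10 Å through 2.06 Å at the saddle point to 2.00 Å. The other steps of the cycle were left out.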